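The bonds to be made and broken can be read off the labels in this reaction: `[OH+]=C(/[CH:5]=[CH:2]/Cl)/[CH:6]=[CH:4]/c1ccccc1>>OC1=[CH:6][C@H:4](c2ccccc2)[C@@H:2](Cl)[CH+:5]1`. The step drawn here, read from left to right, is a Nazarov cyclisation.

The left side is a single cation, a protonated divinyl ketone. Its central carbon, which has no label, carries the oxygen and two alkenyl arms. The oxygen is drawn with one hydrogen and the formal positive charge, and its bond to the central carbon is drawn double. One arm runs from the central carbon to C5 and on to C2, with a double bond between those two atoms. C2 carries a chlorine atom and one hydrogen. The other arm runs from the central carbon to C6 and on to C4, again with a double bond between those two atoms. C4 carries a phenyl group and one hydrogen. C5 and C6 each carry one hydrogen, and each is bonded directly to the central carbon.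

Now the changes. C2-C4 forms, and this new bond joins the outer ends of the two arms. C2-C5 drops to a single bond. C6-C4 drops to a single bond. Every atom keeps the neighbours it had on the left, and the one new link is added to them.

The right side is a five-membered carbon ring. Going round it from the central carbon, the atoms are C6, C4, C2 and C5. The central carbon now carries a neutral hydroxyl group, and it is drawn with a double bond to C6. The formal positive charge is drawn on C5, a ring carbon with one hydrogen, bonded to the central carbon and to C2. The new bond therefore has the chlorine-bearing carbon at one end and the phenyl-bearing carbon at the other. Both of these atoms are drawn with a defined configuration in the product, and the chlorine and the phenyl group stand on neighbouring ring atoms.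

How far along its path does the saddle point of this step lie?

At B3LYP-D3(BJ)/def2-SVP in the gas phase: electronic energies, counted from the minimum at the reactant end of the path; a bond's progress is the share made of its change in Wiberg bond order between the path's two ends. The step has a barrier of 26.2 kcal/mol and a reaction energy of +21.9 kcal/mol. The saddle point has C2-C4 at 1.89 Å (bond order 0.55). 58%: so far the forming bond has come at the saddle point; over 139 steps of the class, computed alike, the median is 41%, and the middle eight tenths run from 33% to 51%: this step lies over the upper end of that span. Up to a reaction energy of -5.5 kcal/mol, their median, these steps make up the half with the lower reaction energies, with saddle points at a median of 36%; the other half at 46%: in this class the bonds have come less far at the saddle points of the steps with the lower reaction energies; this step is of the half with the higher reaction energies. Three classes, computed alike and ordered by their median reaction energies, each with that median and, behind it, the median of how far the bonds have come at its saddle points: 156 steps of the kind a 1,3-dipolar cycloaddition of an azide to an alkyne: -66.5 kcal/mol, 22%; 170 steps of the kind a loss of carbon dioxide from a beta-lactone ([2+2] cycloreversion to an alkene): -14.9 kcal/mol, 59%; this step's own class, 139 steps: -5.5 kcal/mol, 41%. On a next step of this step's class allow for 10 points to either side of the class's median: eight of ten or more of its steps lie within that; less far the lower that next step's reaction energy.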